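`O=[CH:3][NH:5][CH:7]=O`

The forecaster could see the structures, the bonds that change, the level and the medium, and could see no number of the calculation. The structures alone could give neither the height of the barrier nor the place of H7 at the transition state. The step as drawn is `O=[CH:3][NH:5][CH:7]=O>>O=[CH2:3].O=[C:7]=[NH:5]`. In the reactant N5 joins two formyl carbons, C3 and C7, each with a carbonyl oxygen, and H7 is bonded to C7. The drawn products are `[CH2:3]=O`, which holds C3 and H7, and `[NH:5]=[C:7]=O`, which holds C7 and N5. C3-H7 forms, C7-H7 breaks and N5-C3 breaks, and C7-N5 rises to a double bond. The reacting atoms C3, H7, C7 and N5 form a ring of four atoms at the transition state.

The forecaster reasoned that a four-centre hydrogen transfer should be strongly disfavoured by orbital alignment. It expected H7 to pass nearly in line between two carbons held close by the intervening nitrogen. The forecaster thought that the strong formyl carbon-hydrogen bond and the conjugated amide bond to nitrogen would both be costly to break. The forecaster judged that the attached groups would do little to help. The forecaster expected a noticeably endothermic step, and it reasoned that this cost would join the penalty of the four-centre geometry in pushing the barrier up. The forecaster judged the barrier to be typical of concerted hydrogen shifts across a single heavy atom. The forecaster pictured H7 almost midway between C7 and C3, with the two carbon-hydrogen distances close to each other. The forecaster reasoned that a symmetric hydrogen migration in a moderately endothermic step should give a central transition state.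

The calculated path takes up these questions in turn, beginning with the energies. Turning to energies, barriers are counted from the minimum at the reactant end of the path; unless something else is named they are given in electronic energy, in the gas phase, at ωB97M-V/def2-TZVP//B3LYP-D3(BJ)/def2-SVP. The step carries a reaction energy of 20.8 kcal/mol in electronic energy between the minima at the two ends of the path at ωB97M-V/def2-TZVP//B3LYP-D3(BJ)/def2-SVP in the gas phase. For the saddle point, on the geometries optimised at B3LYP-D3(BJ)/def2-SVP, the saddle point's and those of the minima on both sides, the barrier in electronic energy above the minimum at the reactant end of the path in the gas phase comes to 72.1 kcal/mol at B3LYP-D3(BJ)/def2-SVP, 76.3 kcal/mol at M06-2X/def2-TZVP and 75.1 kcal/mol at ωB97M-V/def2-TZVP. The blind forecast of 70.0 kcal/mol for the barrier in electronic energy above the minimum at the reactant end of the path at ωB97M-V/def2-TZVP//B3LYP-D3(BJ)/def2-SVP in the gas phase came out 5.1 kcal/mol too low.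

The geometry comes next, beginning with the bond that breaks at C7. The optimised structures have C7-H7 measuring 1.12 Å at the reactant end of the path and C7-H7 measuring 1.47 Å at the transition state. The forecast of 1.44 Å for C7-H7 came out 0.03 Å too short, which counts as a hit. The bond that forms at C3 appears with C3-H7 measuring 1.12 Å at the product end of the path and C3-H7 measuring 1.36 Å at the transition state. The forecast of 1.40 Å for C3-H7 came out 0.04 Å too long, which counts as a hit. C3-H7 at the transition state, 1.36 Å, is shorter than C7-H7, 1.47 Å. The other bond in the ring that breaks, the one between carbon and nitrogen, has N5-C3 measuring 1.39 Å at the reactant end of the path and N5-C3 measuring 1.84 Å at the transition state.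

The saddle point itself has a single imaginary frequency of 1022i cm-1. Here C7-H7 makes up 56% of the stretching of the three forming and breaking bonds in the imaginary mode, while C3-H7 makes up 42% of the stretching of the three forming and breaking bonds in the imaginary mode. In the same mode, N5-C3 makes up 2% of the stretching of the three forming and breaking bonds in the imaginary mode.

The electronic side of the step needs a further convention: charges are IAO charges and bond orders are Wiberg bond orders in the IAO basis, at B3LYP-D3(BJ)/def2-SVP. For the hydrogen itself the calculation has H7 with a charge of 0.10 e at the reactant end of the path and H7 with a charge of 0.03 e at the transition state. The carbon it leaves appears as C7 with a charge of 0.32 e at the reactant end of the path and C7 with a charge of 0.46 e at the transition state. The nitrogen stands as N5 with a charge of -0.32 e at the reactant end of the path and N5 with a charge of -0.46 e at the transition state. The carbon that receives the hydrogen stands as C3 with a charge of 0.32 e at the reactant end of the path and C3 with a charge of 0.25 e at the transition state.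

What remains is the look of the transition state, and the bond orders speak to it. The two bonds to H7 have a bond order of 0.49 for C3-H7 and a bond order of 0.33 for C7-H7. The bonds to N5 have a bond order of 0.47 for N5-C3 and a bond order of 1.53 for C7-N5. The bond order of C7-H7 at the transition state, 0.33, is smaller than that of N5-C3, 0.47. Set against the ends of the path, C3-H7 has covered 54% of the way to its product bond order at the transition state. C7-H7 has covered 62% of the way to its product bond order, and N5-C3 has covered 58% of the way to its product bond order. C7-H7 and N5-C3 are about equally far along at the transition state. Along the path the bonds change in one stage, and on average the three forming and breaking bonds stand at 58% of their change in bond order at the transition state. The blind forecast that the transition state would be central holds: this is a central transition state.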